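`C[C@]1([N+](=O)[O-])C[C@@H:5]2[N:9]=[N:2][C@@:8]1(C)[N:1]=[N:4]2>>C[C@]1([N+](=O)[O-])C[CH:5]=[N:9][N:2]=[C:8]1C.[N:4]#[N:1]`

`CC1(C)C[C@H:5]2[N:9]=[N:2][C@:8]1(C)[N:1]=[N:4]2>>CC1(C)C[CH:5]=[N:9][N:2]=[C:8]1C.[N:4]#[N:1]`

As drawn, from left to right, either reaction is a retro-Diels-Alder loss of dinitrogen from the bridged adduct of an azine and an alkene or allene.

The nitro member and the methyl member share one bicyclic skeleton. Two bridgehead carbons, C5 and C8, are joined by three bridges of two atoms each: N9 and N2, doubly bonded to each other; N1 and N4, doubly bonded in the same way; and a carbon pair made up of a methylene group and a quaternary carbon. C5 carries a hydrogen and C8 a methyl group in both molecules. The quaternary carbon is bonded to C8, the methylene group to C5. In both reactions C8-N1 and N4-C5 break, and no bond forms between atoms that are apart in the reactant. N1-N4 rises to a triple bond, C8-N2 and C5-N9 rise to double bonds, and N9-N2 drops to a single bond. The one group that is changed stands on the quaternary carbon, which carries a methyl group and a nitro group in the nitro member and two methyl groups in the methyl member. This carbon is not a reacting atom: it sits next to C8, and the methylene group separates it from C5. Each reaction gives dinitrogen, from N1 and N4, and a six-membered ring of C5, N9, N2, C8, the quaternary carbon and the methylene group.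

Two barriers that lie 1.0 kcal/mol or less apart count as too close to call; all barriers here come from one level, B3LYP-D3(BJ)/def2-SVP, in the gas phase; each structure is optimised at B3LYP-D3(BJ)/def2-SVP, and the harmonic frequencies are computed on it at the same level; the two barriers have the same kind of zero: the reactant at its lowest located minimum; 298.15 K and 1 atm, ideal gas, are the conditions of the free energies.

In electronic energy the calculation gives 8.8 kcal/mol for the nitro member and 9.8 kcal/mol for the methyl member: 1.0 kcal/mol apart, and so too close to call.

The nitro member comes to a barrier of 6.6 kcal/mol in free energy, the methyl member to one of 7.8 kcal/mol; between the two lies a gap of 1.2 kcal/mol, the nitro member being the lower.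

Between electronic energy and free energy the two barriers move by -2.2 kcal/mol (the nitro member) and -2.0 kcal/mol (the methyl member): the gap (the methyl member's barrier less the nitro member's) goes from +1.0 kcal/mol to +1.2 kcal/mol and so moves by 0.2 kcal/mol.

Taking the counted pairs of the class together, 416 pairs of 385 reactions, by size, the median move is 2.2 kcal/mol for a barrier and 0.1 kcal/mol for a gap, and eight gaps of ten move by 0.3 kcal/mol or less; where the gap is called in electronic energy, in 71 pairs, the order holds in free energy in 44, turns in none and is too close to call in 27; this pair is among those counted.

For a further pair of this class, the estimate of the gap in free energy is the gap in electronic energy, to within 0.3 kcal/mol in eight cases of ten; a single barrier is another matter: its median move, 2.2 kcal/mol, is at least twice the gap's, 0.1 kcal/mol; these numbers leave aside how near the harmonic treatment comes to the truth.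

For this pair the gap's move is 0.2 kcal/mol: within the 0.3 kcal/mol that covers eight cases of ten; in electronic energy the two are too close to call; in free energy the nitro member has the lower barrier.

How often such an estimate holds was counted on some computed cases of the class; for further cases it may hold less often.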